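The moving part of `Cc1c[c:1]([C:5]([N:3]2[CH2:2]CC(Oc3ccc4c(c3)CCN(C3CCC3)CC4)C[CH2:6]2)=[O:4])no1`, molecule A, is C5-N3, and the moving part of `CC(C)(C)c1nc2c(n1CC1CC1)C[CH2:10][N:11]([C:7](C(C)(C)C)=[O:8])[CH2:9]2`, molecule B, is C7-N11. The step, each time, is a turn around the bond from carbon to nitrogen of a tertiary amide. Reading the drawings, both axes look alike at first sight: each carbonyl carbon holds its oxygen and a ring nitrogen, and each nitrogen carries a methylene on either side, C2 and C6 around N3, C10 and C9 around N11. The origin of energies and geometries is a neural network potential, OrbMol v2. The axes differ in the third group on the carbonyl carbon. C5 is bonded to C1, a carbon of an isoxazole ring that also bears a methyl group at its far end, whereas C7 is bonded to the central carbon of a tertiary butyl group. The nitrogen rings differ as well: N3 lies in a piperidine ring, and N11 lies in a ring fused to an imidazole.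

Take the isoxazole amide first. Before the turn C2 of molecule A stands on the side of O4, and after the turn C6 does. C2 and C6 of molecule A are alike in the drawing, so any gap between the ends comes from the shape of the rest. C5-N3 of molecule A is 1.35 Å before the turn, 1.42 Å at the saddle point and 1.35 Å after the turn. C1-C5 of molecule A turns as well on the way. The measure is gas-phase electronic energy, from the first minimum. The turn here takes a climb of 16.0 kcal/mol to the saddle point for molecule A. A single starting conformer stands behind each barrier. End minus start of molecule A comes to 0.0 kcal/mol, and the two count as level. The potential was fitted to ωB97M-V in def2-TZVPD.

Now take the second amide, where the sides of N11 differ in the drawing: C9 is bonded directly to the imidazole ring, whereas C10 is bonded to a further methylene that leads to that ring. C10 and C9 of molecule B trade places: C10 is on the side of O8 before the turn, C9 after the turn. C7-N11 of molecule B goes from 1.37 Å before the turn to 1.44 Å in the transition state and to 1.37 Å after the turn. This turn costs a barrier of 10.8 kcal/mol for molecule B. The step of molecule B ends 1.9 kcal/mol above its start. One way over the top was computed for each molecule, and more may exist.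

Setting the climbs side by side completes the answer. The barrier of molecule A is 5.2 kcal/mol higher than that of molecule B. Away from the amides, the piperidine ring of molecule A carries an ether oxygen leading to a benzene ring fused to a nitrogen ring with a cyclobutyl group, and the imidazole of molecule B carries a cyclopropylmethyl group. The molecules differ in more than the groups beside the axis.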